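`CO[C@@H:4]1[CH2:3][N:5]1[N:9]=O`

A: Two bonds are at stake, C4-N5 and C3-N5, in `CO[C@@H:4]1[CH2:3][N:5]1[N:9]=O>>CO[CH:4]=[CH2:3].O=[N+:9]=[N-:5]`.

B: And what do they do?

A: Both break. As drawn, C3, C4 and N5 form a three-membered ring, with a methoxy group on C4 and a nitroso group on N5. With both bonds gone, N5 leaves the ring and takes the nitroso group along. The two carbons stay behind as an alkene that keeps the methoxy group.

B: What becomes of the bonds that remain?

A: C4-C3 rises to a double bond. N5-N9 rises to a double bond as well, and the product is drawn with a formal negative charge on N5 and a formal positive charge on N9.

B: Then give the step its name.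

A: The step drawn here, read from left to right, is a cheletropic loss of nitrous oxide from an N-nitrosoaziridine.

B: Where was the geometry found?

A: The saddle point and the minima on both sides were optimised at B3LYP-D3(BJ)/def2-SVP in gas phase. Every other level here is a single point on those geometries.

B: Two questions are open, then. How high is the barrier, and how far does that number differ from level to level?

A: Start at the geometry's own level. Energies are given in electronic energy at B3LYP-D3(BJ)/def2-SVP in the gas phase, unless something else is named, and a barrier is counted from the reactant at its lowest located minimum. For this step the calculation arrives at a barrier in electronic energy above the reactant at its lowest located minimum at B3LYP-D3(BJ)/def2-SVP in the gas phase that comes to 14.4 kcal/mol.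

B: And the energy of the whole reaction?

A: The two sides are separated by a -26.6 kcal/mol reaction energy in electronic energy between the separate, relaxed molecules of the two sides at B3LYP-D3(BJ)/def2-SVP in the gas phase.

B: Now one basis set after another. What does B3LYP-D3(BJ)/6-31G(d) give?

A: Here the step carries a barrier in electronic energy above the reactant at its lowest located minimum at B3LYP-D3(BJ)/6-31G(d)//B3LYP-D3(BJ)/def2-SVP in the gas phase that comes to 11.8 kcal/mol. In electronic energy in the gas phase, the change from B3LYP-D3(BJ)/def2-SVP to B3LYP-D3(BJ)/6-31G(d)//B3LYP-D3(BJ)/def2-SVP lowers the barrier, counted from the reactant at its lowest located minimum, by 2.6 kcal/mol. For the whole reaction, the single points give a -24.6 kcal/mol reaction energy in electronic energy between the separate, relaxed molecules of the two sides at B3LYP-D3(BJ)/6-31G(d)//B3LYP-D3(BJ)/def2-SVP in the gas phase.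

B: And with another functional on the original basis set, ωB97X-D/def2-SVP?

A: There the step carries a barrier in electronic energy above the reactant at its lowest located minimum at ωB97X-D/def2-SVP//B3LYP-D3(BJ)/def2-SVP in the gas phase that comes to 19.8 kcal/mol. In electronic energy in the gas phase, the change from B3LYP-D3(BJ)/def2-SVP to ωB97X-D/def2-SVP//B3LYP-D3(BJ)/def2-SVP raises the barrier, counted from the reactant at its lowest located minimum, by 5.4 kcal/mol. The whole reaction comes out with a -21.6 kcal/mol reaction energy in electronic energy between the separate, relaxed molecules of the two sides at ωB97X-D/def2-SVP//B3LYP-D3(BJ)/def2-SVP in the gas phase.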